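Start at the reactant end of the path, with the two partners as drawn and every bond still in its place: `Clc1ccccc1-[c:9]1[n:11][n:4][cH:8][n:7][n:1]1.[CH:3]#[CH:10]>>Clc1ccccc1[C@@:9]12[N:11]=[N:4][C@@H:8]([N:7]=[N:1]1)[CH:10]=[CH:3]2`. The step drawn here, read from left to right, is a Diels-Alder reaction of an azine with an alkyne.

The azine is `Clc1ccccc1-[c:9]1[n:11][n:4][cH:8][n:7][n:1]1`, a six-membered ring of four nitrogens and two carbons. C9 carries the chlorophenyl group and C8 carries a hydrogen. Those two carbons sit across the ring from each other, with N1 and N7 between them on one side and N11 and N4 on the other. The other partner is `[CH:3]#[CH:10]`, with C3 and C10 joined by a triple bond and one hydrogen on each.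

As a synthetic chemist I read the drawing for what has to be made. Two new carbon-carbon bonds must form: C9-C3 and C8-C10. The alkyne ends up spanning the ring, from one carbon to the one opposite. The product `Clc1ccccc1[C@:9]12[CH:3]=[CH:10][C@H:8]([N:7]=[N:1]1)[N:4]=[N:11]2` is a cage with three two-atom bridges between C9 and C8: N1 and N7 in one, N11 and N4 in the second, C3 and C10 in the third. As drawn there, C3-C10 is a double bond, N1-N7 and N11-N4 are double bonds, and C9-N1, C9-N11, N7-C8 and N4-C8 are single bonds. Nothing leaves in this step: every atom of both partners is still in the product. What I want from the calculation is the height of the climb and the place of its top.

For the energies, unless the sentence names something else, read every energy as electronic energy at B3LYP-D3(BJ)/def2-SVP in the gas phase and every barrier as measured from the complex of the two partners. For the bonds, the bond orders are of Wiberg's kind, in the IAO basis.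

The atoms to watch are C9 and C3 at one end of the alkyne, and C8 and C10 at the other. The point at 27% of the stretch of the path in which the bonds change has an electronic energy at B3LYP-D3(BJ)/def2-SVP in the gas phase of 15.0 kcal/mol above the complex of the two partners, with 2.38 Å for C9-C3 (bond order 0.15), 2.28 Å for C8-C10 (0.18).

Where does the transition state lie? The transition state is reached at 41% of the stretch of the path in which the bonds change.

How high is it? The calculation gives a 17.5 kcal/mol barrier above the complex of the two partners, in electronic energy at B3LYP-D3(BJ)/def2-SVP in the gas phase. Right beside it stands a 19.2 kcal/mol barrier above the complex of the two partners, in electronic energy at ωB97M-V/def2-TZVP//B3LYP-D3(BJ)/def2-SVP in the gas phase.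

How far have the two forming bonds come there? The two forming bonds have made 31% of their change in bond order at the transition state, on average: by that measure (under 40% early, over 60% late) it is early; where it lies on the way, in per cent of the stretch, is another measure. The path has a single stage.

And where do C9-C3 and C8-C10 stand on the other side of the transition state? The point at 95% of the stretch of the path in which the bonds change has an electronic energy at B3LYP-D3(BJ)/def2-SVP in the gas phase of 30.2 kcal/mol below the complex of the two partners, with 1.63 Å for C9-C3 (bond order 0.94), 1.54 Å for C8-C10 (0.99).

The path goes on beyond the point at 95% of that stretch: the energy there is still 6.2 kcal/mol above the minimum at the product end of the path. The step comes out at a reaction energy of -36.4 kcal/mol between the minima at the two ends of the path, in electronic energy at B3LYP-D3(BJ)/def2-SVP in the gas phase.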